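Let us start with what is drawn. The dipole `Fc1ccc([C:6]#[N+:9][O-:7])cc1` carries a para-fluorophenyl ring on C6, and the chain runs from C6 through N9 to O7, with a formal plus on N9 and a formal minus on O7. The alkene `C/[CH:8]=[CH:2]/Cl` has chlorine on C2 and a methyl group on C8, on opposite sides of the double bond. C6-C2 forms and O7-C8 forms, so a ring closes, and we arrive at `C[C@H:8]1[O:7][N:9]=[C:6](c2ccc(F)cc2)[C@@H:2]1Cl`. At the saddle point the reacting atoms make a ring of five.

What would one say about the energies with no computer at hand? The forecaster reasoned that additions of this dipole type to plain alkenes should have barriers in a familiar range. It thought that the aryl group conjugated with the dipole should push the barrier up a little. It reasoned that chlorine would help somewhat, and that substituents on both alkene carbons would add some cost at the forming bonds. For the reaction energy, the forecaster argued that trading a pi bond and part of the dipole's multiple bonding for two sigma bonds should release a great deal of energy. It expected somewhat less than usual, since it thought that the aryl conjugation would be partly retained.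

Now we need a convention: barriers are counted from the separated molecules; unless something else is named they are given in electronic energy, in the gas phase, at ωB97M-V/def2-TZVP//B3LYP-D3(BJ)/def2-SVP. With that fixed, the saddle point has a barrier in electronic energy above the separated molecules at ωB97M-V/def2-TZVP//B3LYP-D3(BJ)/def2-SVP in the gas phase that comes to 14.7 kcal/mol. On the height: the blind forecast of 14.0 kcal/mol for the barrier in electronic energy above the separated molecules at ωB97M-V/def2-TZVP//B3LYP-D3(BJ)/def2-SVP in the gas phase lies 0.7 kcal/mol under the calculated value and counts as a hit. The blind forecast of -42.0 kcal/mol for the reaction energy in electronic energy between the separate, relaxed molecules of the two sides at ωB97M-V/def2-TZVP//B3LYP-D3(BJ)/def2-SVP in the gas phase lies 8.6 kcal/mol over the calculated value.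

Next we walk through the kinds of energy. Going from electronic energy to electronic energy with zero-point energy at B3LYP-D3(BJ)/def2-SVP in the gas phase moves the barrier, counted from the separated molecules, by 0.8 kcal/mol, which counts as about the same. Going from electronic energy to enthalpy at B3LYP-D3(BJ)/def2-SVP in the gas phase moves the barrier, counted from the separated molecules, by 0.3 kcal/mol, which counts as about the same. The free energy is another matter, and here we find a barrier in free energy (harmonic, 1 atm) above the separated molecules at ωB97M-V/def2-TZVP//B3LYP-D3(BJ)/def2-SVP in the gas phase that comes to 27.8 kcal/mol. With the low modes handled differently, we get a barrier in free energy (low modes after Grimme, 1 atm) above the separated molecules at ωB97M-V/def2-TZVP//B3LYP-D3(BJ)/def2-SVP in the gas phase that comes to 28.4 kcal/mol. The standard state of a free energy for dissolved species is a fixed reference concentration of each species, in place of a fixed reference pressure. At that state the same saddle point shows a barrier in free energy (harmonic, 1 M) above the separated molecules at ωB97M-V/def2-TZVP//B3LYP-D3(BJ)/def2-SVP in the gas phase that comes to 26.0 kcal/mol.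

Finally the level of theory: keeping the structures of the saddle point and of the minima on both sides as B3LYP-D3(BJ)/def2-SVP gave them, the barrier in electronic energy above the separated molecules in the gas phase is 9.5 kcal/mol at B3LYP-D3(BJ)/def2-SVP, 13.0 kcal/mol at PBE0-D3(BJ)/def2-TZVP, 17.6 kcal/mol at ωB97X-D/def2-TZVP and 14.7 kcal/mol at ωB97M-V/def2-TZVP.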